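A: In `C[C:9](=[CH2:5])[CH-:6][N+:1](C1CCC1)=[CH2:4]>>C[C:9]1=[CH:6][N:1](C2CCC2)[CH2:4][CH2:5]1` one bond has to be made, C4-C5, and none breaks outright.

B: Then name the other changes in the drawing.

A: N1-C4 drops to a single bond, C9-C5 drops to a single bond, and C6-C9 rises to a double bond.

B: Walk me through the left side, atom by atom.

A: In `C[C:9](=[CH2:5])[CH-:6][N+:1](C1CCC1)=[CH2:4]` the chain runs C4, N1, C6, C9, C5. C4 is a methylene end, double-bonded to N1. N1 carries the formal positive charge and a four-membered carbon ring. C6 carries the formal negative charge and links N1 to C9. C9 carries a methyl group and is double-bonded to C5, the other methylene end.

B: And the right side?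

A: C4 and C5 are the two ends of the chain, so joining them closes a ring. The formal charges on N1 and C6 are gone in `C[C:9]1=[CH:6][N:1](C2CCC2)[CH2:4][CH2:5]1`. C4 and C5 each carry two hydrogens on both sides of the arrow, and the methyl group stays on C9.

B: How big is the new ring in the drawn product?

A: The drawn product holds a five-membered ring with one nitrogen in it, and the four-membered ring stays attached to that nitrogen.

B: Give the step its name.

A: As drawn, from left to right, this step is a 1,5-electrocyclisation of a C-vinyl azomethine ylide.

B: Set out the conventions for the numbers.

A: Barriers are counted from the minimum at the reactant end of the path; unless something else is named they are given in electronic energy, in the gas phase, at B3LYP-D3(BJ)/def2-SVP. Also, by bond order is meant the Wiberg bond order in the IAO basis.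

B: Take the atoms C4 and C5.

A: For that pair of atoms, the point at 26% of the stretch of the path in which the bonds change has an electronic energy at B3LYP-D3(BJ)/def2-SVP in the gas phase of 8.7 kcal/mol above the minimum at the reactant end of the path, with 2.62 Å for C4-C5 (bond order 0.32).

B: Where does the transition state lie?

A: The transition state is reached at 38% of the stretch of the path in which the bonds change.

B: How high is the barrier there?

A: The calculation gives a barrier of 9.7 kcal/mol at B3LYP-D3(BJ)/def2-SVP in the gas phase, in electronic energy, above the minimum at the reactant end of the path. Beside it stands a barrier of 9.1 kcal/mol at ωB97M-V/def2-TZVP//B3LYP-D3(BJ)/def2-SVP in the gas phase, in electronic energy, above the minimum at the reactant end of the path.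

B: How far has the bond change come at the transition state?

A: Judged by how far the bond change has come at the transition state, 32% (under 40% early, over 60% late), the transition state is early; the per cent of the stretch says where it lies on the way, which is another measure. The path has a single stage.

B: At which point of the stretch does C4-C5 reach the midpoint of its change?

A: C4-C5 is half changed at 51% of the stretch of the path in which the bonds change.

B: Stay with C4-C5 on the other side of the transition state.

A: There, the point at 76% of the stretch of the path in which the bonds change has an electronic energy at B3LYP-D3(BJ)/def2-SVP in the gas phase of 6.1 kcal/mol below the minimum at the reactant end of the path, with 2.01 Å for C4-C5 (bond order 0.84). From the point at 76% of that stretch the energy has 33.4 kcal/mol yet to fall to the minimum at the product end of the path. The step has a -39.5 kcal/mol reaction energy at B3LYP-D3(BJ)/def2-SVP in the gas phase, in electronic energy, between the minima at the two ends of the path.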